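`Cl[C:4]#[N+:7][N-:3]c1ccccc1.COC(OC)[C:9]#[CH:1]>>COC(OC)[c:9]1[c:4](Cl)[n:7][n:3](-c2ccccc2)[cH:1]1`

`Cl[C:4]#[N+:7][N-:3]c1ccccc1.Fc1ccccc1[C:9]#[CH:1]>>Fc1ccccc1-[c:9]1[c:4](Cl)[n:7][n:3](-c2ccccc2)[cH:1]1`

Taken from left to right as drawn, each of the two reactions is a 1,3-dipolar cycloaddition of a nitrile imine to an alkyne.

The single change between the two drawings is the group on C9: a dimethoxymethyl group in the dimethoxymethyl member, a 2-fluorophenyl group in the 2-fluorophenyl member. Each left-hand side holds two molecules. One is the same in both members: a chain in which a chlorine sits on C4, C4 is triple-bonded to N7, N7 is joined to N3, and N3 carries a phenyl ring, with a formal plus charge on N7 and a formal minus charge on N3. The other is a terminal alkyne, with its triple bond between C9 and C1 and a hydrogen on C1. Each right-hand side holds one molecule, built on a five-membered ring of three carbons and two nitrogens, with no formal charges. Round that ring from C9 stand C4, N7, N3 and C1. Two bonds are new on the right-hand side, C4-C9 and N3-C1, and none is gone. C4-N7 and C9-C1 are triple on the left-hand side and ring bonds on the right-hand side. The changed group stands on C9 on both sides, directly on an atom that takes a new bond. In the dimethoxymethyl member C9 is joined to a carbon carrying two methoxy groups; in the 2-fluorophenyl member it is joined to a carbon of the benzene ring, and the fluorine sits on the neighbouring ring carbon.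

Either member's reaction energy is a difference between the separate, relaxed molecules of the two sides: right-hand side less left-hand side; neither the kind of energy nor the medium changes: each number is an electronic reaction energy in the gas phase; which member has the lower, that is the more negative, reaction energy is said only for differences above 1.0 kcal/mol; the same structures, those optimised at B3LYP-D3(BJ)/def2-SVP, are used at both levels. At B3LYP/def2-SVP, -108.4 kcal/mol is computed as the reaction energy of the dimethoxymethyl member, -106.0 kcal/mol as that of the 2-fluorophenyl member; the dimethoxymethyl member's reaction energy is the lower of the two, by 2.4 kcal/mol. Taken at B3LYP-D3(BJ)/def2-SVP, the reaction energy is -116.1 kcal/mol in the dimethoxymethyl member's case and -114.2 kcal/mol in the 2-fluorophenyl member's; the two differ by 1.9 kcal/mol, with the dimethoxymethyl member the lower. Subtracting the dimethoxymethyl member's reaction energy from the 2-fluorophenyl member's gives the energy of a formal exchange: the 2-fluorophenyl member's reaction forwards, the dimethoxymethyl member's backwards. The step from B3LYP/def2-SVP to B3LYP-D3(BJ)/def2-SVP changes the reaction energy of the dimethoxymethyl member by -7.7 kcal/mol and that of the 2-fluorophenyl member by -8.2 kcal/mol; the difference reads +2.4 kcal/mol at B3LYP/def2-SVP and +1.9 kcal/mol at B3LYP-D3(BJ)/def2-SVP and so changes by 0.5 kcal/mol. The count for this class covers 190 pairs built from 199 reactions: one reaction energy shifts by 7.4 kcal/mol and a pair's difference by 0.5 kcal/mol (median sizes); in eight pairs out of ten the difference changes by 1.1 kcal/mol at most; a lower member is named at B3LYP/def2-SVP in 147 pairs; at B3LYP-D3(BJ)/def2-SVP that member stays lower in 132, gives way in none, and the call is too close in 15; this pair is one of the pairs counted for the class. In the case of one more pair from this class, the difference at B3LYP/def2-SVP serves as the estimate at B3LYP-D3(BJ)/def2-SVP, to within 1.1 kcal/mol eight times out of ten; in 132 of the 147 ranked pairs the lower member stays the same; single reaction energies are shifted at least twice as much, 7.4 kcal/mol against 0.5 kcal/mol in the median; the 1.1 kcal/mol reflects how the differences scatter, not how accurate either level is. This pair's own difference changes by 0.5 kcal/mol between the two settings, within the rule's 1.1 kcal/mol; and the dimethoxymethyl member keeps the lower reaction energy from B3LYP/def2-SVP to B3LYP-D3(BJ)/def2-SVP.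

How often such an estimate holds was counted on some computed cases of the class; for further cases it may hold less often.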